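`F[C:1]F.O=C1CCC[CH:2]=[C:9]1Cl`

Look at C1-C2, C1-C9 and C2-C9: which of these bonds have to be made, and which broken? Read them off this reaction: `F[C:1]F.O=C1CCC[CH:2]=[C:9]1Cl>>O=C1CCC[C@@H:2]2[C:1](F)(F)[C@:9]12Cl`. The step drawn here, read from left to right, is an addition of a singlet carbene to an alkene (cyclopropanation). What do you have on the left? One partner is difluorocarbene, `F[C:1]F`: a single carbon, C1, carrying two fluorines and bonded to nothing else. The other partner, `O=C1CCC[CH:2]=[C:9]1Cl`, is a ketone built on a six-membered ring. Its ring double bond runs between C2 and C9. C9 bears the chlorine and stands next to the carbonyl carbon; C2 bears one hydrogen and stands next to a methylene group. And on the right? The product `O=C1CCC[C@@H:2]2[C:1](F)(F)[C@:9]12Cl` is a single molecule, again a ketone, with a three-membered ring fused onto the six-membered ring. Which atoms make up that new ring? They are C1, C2 and C9. C1-C2 forms and C1-C9 forms, and these are the two new bonds, which give C1 four neighbours: two fluorines, C2 and C9. What is lost? C2-C9 drops to a single bond, the edge shared by the two rings. By reaction energy is meant the difference between the separate, relaxed molecules of the two sides; the geometries come from B3LYP-D3(BJ)/def2-SVP and stay the same at both levels; the energies are electronic, in the gas phase. This step's reaction energy reads -44.3 kcal/mol at M06-2X/def2-TZVP and -41.6 kcal/mol at ωB97M-V/def2-TZVP: a shift of +2.7 kcal/mol. Within the class, over 134 counted steps, the median shift is +2.9 kcal/mol and eight of ten fall between +2.3 kcal/mol and +3.4 kcal/mol; among those counted, this step lies inside that span. As to a further step of the class, its reaction energy at M06-2X/def2-TZVP plus 2.9 kcal/mol stands for the one at ωB97M-V/def2-TZVP; 0.6 kcal/mol is the margin, as far as that span reaches from the median; it is the shift's spread that the margin measures: how near either level comes to the true value is another matter. This step by the rule: -44.3 kcal/mol plus 2.9 kcal/mol comes to -41.4 kcal/mol, where ωB97M-V/def2-TZVP gives -41.6 kcal/mol, a gap of 0.2 kcal/mol, inside the margin.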